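Start with what the forecaster could see, and what it could not. It had the drawn structures, the list of bonds that change, the method and the medium. It had no energy, no distance and no bond order from any calculation. You are in the same position for a moment, so look at the reactant `C[S@:7]([CH2:6][CH3:9])=[O:3]` with me.

What is there to read? S7 carries a methyl group, the oxygen O3, and an ethyl group that is attached through C6. C9 is the outer carbon of that ethyl group, and H9 is one of its hydrogens. The products are `[CH2:9]=[CH2:6]` and `C[S:7][OH:3]`. So H9-O3 forms, H9-C9 breaks, C6-S7 breaks, S7-O3 drops to a single bond, and C9-C6 rises to a double bond. Count the atoms involved: O3, S7, C6, C9 and H9 close a ring of five atoms at the transition state.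

How did the forecaster get from this to numbers? The forecaster reasoned that the oxygen on sulfur would act as a base built into the molecule, and that the carbon-sulfur bond would be weak. It reasoned that C9 bears only hydrogens, so no group should help the developing double bond. The methyl group on sulfur was thought to neither push nor pull. The forecaster concluded that the barrier should lie toward the top of the range it held to be usual for eliminations of this kind.

And the geometry? The forecaster expected C6-S7 to be stretched a good way, since it pictured that bond as soft and ready to part once the hydrogen started to move. The forecaster thought H9 would be in flight between C9 and O3, since it judged oxygen to be a strong acceptor. With both bonds caught in mid-change, the forecaster judged that the transition state would lie midway along the path.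

Now to the calculation, geometry first. At the reactant end the calculation gives an H9-C9 distance of 1.10 Å at the reactant end of the path and a C6-S7 distance of 1.86 Å. At the saddle point it gives lengths of 1.26 Å for H9-O3 and 1.36 Å for H9-C9 and 2.42 Å for C6-S7 at the transition state.

How far has each bond come? A word on the bookkeeping: the charges are IAO charges and the bond orders are of Wiberg's kind, in the IAO basis, at B3LYP-D3(BJ)/def2-SVP. The calculation finds that H9-C9 has made 53% of its change in bond order at the transition state, and that C6-S7 has made 52% of its change in bond order. For the new bond to oxygen, H9-O3 has made 51% of its change in bond order. The carbon-carbon bond shows a bond order of 1.41 for C9-C6. On the course of the whole event, the path runs in one stage, and the calculation gives a synchronicity of 0.99 at the transition state.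

Where does the charge go? On sulfur the calculation gives a charge of 1.03 e on S7 at the reactant end of the path and a charge of 0.63 e on S7 at the transition state. On oxygen it gives a charge of -0.88 e on O3 at the reactant end of the path and a charge of -0.69 e on O3 at the transition state.

Only now do you need an energy, and the convention comes with it: barriers are counted from the minimum at the reactant end of the path; unless something else is named they are given in electronic energy, in the gas phase, at ωB97M-V/def2-TZVP//B3LYP-D3(BJ)/def2-SVP. How high is the climb? The calculation gives a barrier of 36.4 kcal/mol in electronic energy above the minimum at the reactant end of the path at ωB97M-V/def2-TZVP//B3LYP-D3(BJ)/def2-SVP in the gas phase. For the step as a whole it gives a reaction energy of 16.3 kcal/mol in electronic energy between the minima at the two ends of the path at ωB97M-V/def2-TZVP//B3LYP-D3(BJ)/def2-SVP in the gas phase.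

That leaves the guesses, one at a time. On the bond from carbon to hydrogen: the blind forecast of 1.40 Å for H9-C9 at the transition state came out 0.04 Å too long, which counts as a hit. On the bond from carbon to sulfur: the forecast of 2.30 Å for C6-S7 came out 0.12 Å too short, which counts as a hit. On the place of the saddle point along the path: the blind forecast that the transition state would be central holds: the transition state is central. On the energy: the blind forecast of 30.0 kcal/mol for the barrier in electronic energy above the minimum at the reactant end of the path at ωB97M-V/def2-TZVP//B3LYP-D3(BJ)/def2-SVP in the gas phase came out 6.4 kcal/mol too low.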